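Exam question: trace the reaction `CC/[N+:3]([O-:5])=[CH:6]/c1ccccc1.C[C:2]#[CH:1]>>CC[N:3]1[O:5][CH:1]=[C:2](C)[C@@H:6]1c1ccccc1` along its path from the reactant end to the ring, and give the barrier, the place of the transition state and the timing of the new bonds.

At the reactant end of the path, every bond is as drawn on the left. One molecule has a chain of three atoms, O5, N3 and C6. O5 is bonded to N3 by a single bond and carries a formal negative charge. N3 carries a formal positive charge and an ethyl group, and it is joined to C6 by a double bond. C6 bears a hydrogen and a phenyl ring. In the other molecule, C1 and C2 are joined by a triple bond; C1 bears a hydrogen and C2 a methyl group. The step drawn here, read from left to right, is a 1,3-dipolar cycloaddition of a nitrone to an alkyne.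

The right side of the drawing holds a ring of five atoms: N3, O5, C1, C2 and C6. Two bonds form, C6-C2 and O5-C1. Each new bond joins one end of the three-atom chain to one carbon of the triple bond: C6 meets C2 and O5 meets C1. C6-N3 drops to a single bond, and C2-C1 drops to a double bond. The formal charges on N3 and O5 are gone in the ring.

For what follows, energies are given in electronic energy at B3LYP-D3(BJ)/def2-SVP in the gas phase and a barrier is counted from the complex of the two partners, unless something else is named. Likewise, charges are IAO charges and bond orders are Wiberg bond orders in the IAO basis. The atoms to watch along the path are C6 and C2, and O5 and C1. At 1% of the stretch of the path in which the bonds change, the electronic energy at B3LYP-D3(BJ)/def2-SVP in the gas phase is 8.1 kcal/mol above the complex of the two partners, with C6-C2 at 2.70 Å (bond order 0.05), O5-C1 at 2.43 Å (0.07).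

Where does the transition state lie? The transition state is reached at 41% of the stretch of the path in which the bonds change. How high is the barrier? The calculation finds a barrier of 19.5 kcal/mol above the complex of the two partners, in electronic energy at B3LYP-D3(BJ)/def2-SVP in the gas phase. Recomputing that energy yields a barrier of 22.4 kcal/mol above the complex of the two partners, in electronic energy at ωB97M-V/def2-TZVP//B3LYP-D3(BJ)/def2-SVP in the gas phase.

Do C6-C2 and O5-C1 change together or one after the other? Along the path C6-C2 and O5-C1 change together. Along the path the bonds change in one stage. At which point of the stretch does each new bond reach half of its change? C6-C2 reaches half of its change at 53% of the stretch of the path in which the bonds change, and O5-C1 reaches half of its change at 53% of that stretch. How far have the bond changes come at the transition state? Judged by how far the bond changes have come at the transition state, 33% on average (under 40% early, over 60% late), the transition state is early; the per cent of the stretch says where it lies on the way, which is another measure.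

The next place to look is again at C6-C2 and O5-C1. At 77% of the stretch of the path in which the bonds change, the electronic energy at B3LYP-D3(BJ)/def2-SVP in the gas phase is 4.7 kcal/mol below the complex of the two partners, with C6-C2 at 1.80 Å (bond order 0.79), O5-C1 at 1.65 Å (0.82). At 77% of that stretch the path is not yet at its end: the energy there lies 32.6 kcal/mol above the minimum at the product end of the path. For the whole step, the calculation gives a reaction energy that comes to -37.3 kcal/mol between the minima at the two ends of the path, in electronic energy at B3LYP-D3(BJ)/def2-SVP in the gas phase.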